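On the reactant `O=[c:3]1[o:8][n:4][c:1](-[c:2]2ccccc2C2OCCO2)[o:5]1`, C1 bears a benzene ring through C2, and the ring carbon next to C2 bears a cyclic acetal. The whole step is drawn as `O=[c:3]1[o:8][n:4][c:1](-[c:2]2ccccc2C2OCCO2)[o:5]1>>O=[C:3]=[O:8].c1cc[c:2]([N:4]=[C:1]=[O:5])c(C2OCCO2)c1`. The step drawn here, read from left to right, is a loss of carbon dioxide from a dioxazolone to an isocyanate (the Lossen type).

The dioxazolone is a five-membered ring that runs C3, O8, N4, C1, O5 and back to C3. C3 carries an exocyclic oxygen and is bonded to both ring oxygens, O8 and O5. N4 stands between O8 and C1 and has no substituent outside the ring. C1 is the one ring atom with a carbon substituent, the aryl carbon C2. No atom of the reactant carries a formal charge as drawn. The acetal carbon is part of a second five-membered ring, in which two oxygen atoms link it to two methylene groups, and it bears one hydrogen. No bond of this acetal stands among the bonds that change, and no bond of the benzene ring does either.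

Three bonds break, all of them at the dioxazolone. C2-C1 breaks, and the aryl group parts from C1. N4-O8 breaks, and the ring opens at its nitrogen-oxygen link. C3-O5 breaks, and the C3 unit parts from the C1 unit. One new bond appears: C2-N4 forms, and the aryl carbon now stands on N4. C1-O5 rises to a double bond. O8-C3 rises to a double bond.

One reactant gives two products. The first is carbon dioxide, `O=[C:3]=[O:8]`, in which C3 bears O8 and the exocyclic oxygen. The second is the isocyanate `[O:5]=[C:1]=[N:4][c:2]1ccccc1C1OCCO1`, in which N4 bears the aryl carbon and the carbon-nitrogen bond of the old ring survives in the new isocyanate group.

Both barriers count from the reactant at its lowest located minimum, at B3LYP-D3(BJ)/def2-SVP, with geometries and harmonic frequencies of that level, as an ideal gas at 298.15 K and 1 atm; in this class one molecule passes through the saddle point. A Gibbs free energy of activation adds to the electronic barrier the changes in zero-point energy, thermal enthalpy and, times minus the temperature, entropy. The barrier goes from 39.3 kcal/mol in electronic energy to 34.9 kcal/mol in free energy: by -4.4 kcal/mol. The entropy term alone comes to -2.0 kcal/mol: a single molecule keeps its translation and nearly all its rotation on the way to the saddle point. Four in five of 233 counted reactions of the class show a correction from -4.8 kcal/mol to -3.7 kcal/mol, median -4.2 kcal/mol; here it lies inside that range. For a further reaction of the class: its electronic barrier less 4.2 kcal/mol, margin 0.6 kcal/mol: enough in at least four of five counted reactions. What the median correction gives here, 35.1 kcal/mol, misses the computed 34.9 kcal/mol by 0.2 kcal/mol: inside the margin.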